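Read as drawn, the azomethine ylide `C=C/[CH:7]=[N+:1](/C)[CH2-:8]` offers two carbon ends on either side of N1, and they differ. C7 is a methine that carries a vinyl group and is joined to N1 by the double bond of the drawing. C8 is a bare methylene end that bears the formal negative charge, and N1 itself carries a methyl group and the formal positive charge. The partner `c1cc(C[C:3]#[CH:9])co1` is a terminal alkyne with a difference of its own. C3 bears a methylene link to a furan ring, while C9 bears a single hydrogen.

Each ylide end bonds to one alkyne carbon, and a five-membered ring closes in either orientation. One orientation is the substituted carbon at unsubstituted carbon path, drawn as `C=C/[CH:7]=[N+:1](/C)[CH2-:8].c1cc(C[C:3]#[CH:9])co1>>C=C[C@H:7]1[N:1](C)[CH2:8][C:3](Cc2ccoc2)=[CH:9]1`. There the substituted alkyne carbon C3 goes to the unsubstituted ylide end: C8-C3 forms, C7-C9 forms, and the product is `C=C[C@@H]1C=C(Cc2ccoc2)CN1C`. The other orientation is the substituted carbon at substituted carbon path, drawn as `C=C/[CH:7]=[N+:1](/C)[CH2-:8].c1cc(C[C:3]#[CH:9])co1>>C=C[C@H:7]1[N:1](C)[CH2:8][CH:9]=[C:3]1Cc1ccoc1`. There C3 goes to the vinyl-bearing C7: C7-C3 forms, C8-C9 forms, and the product is `C=C[C@@H:7]1[C:3](Cc2ccoc2)=[CH:9][CH2:8][N:1]1C`. In both products the vinyl group stays on C7, now a ring carbon next to N1, and the ring keeps one double bond, between C3 and C9. C7-N1 drops to a single bond on either path. The two rings differ in where the furylmethyl arm stands: C3 lies next to C8 in one ring and next to C7 in the other.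

The forecaster reasoned that the furylmethyl arm would exert no real electronic bias on the alkyne. It expected a slight orbital preference for pairing C8 with C9. The forecaster argued that the vinyl group and the arm would stand close to one another on the substituted carbon at substituted carbon path. The other path should pair one substituted centre with one open centre at each new bond, and the vinyl group on C7 should meet only the small hydrogen on C9. The forecaster judged that this spacing would outweigh the orbital preference. The forecaster expected that the substituted carbon at unsubstituted carbon path would have the lower barrier, and it guessed a size for the gap.

Unless the sentence names something else, read every energy as electronic energy at ωB97M-V/def2-TZVP on geometries from B3LYP-D3(BJ)/def2-SVP in the gas phase and every barrier as measured from the separated molecules. As to the order of the two barriers, the blind forecast that the substituted carbon at unsubstituted carbon path would have the lower barrier does not hold: the barrier in electronic energy above the separated molecules at ωB97M-V/def2-TZVP//B3LYP-D3(BJ)/def2-SVP in the gas phase on the substituted carbon at unsubstituted carbon path, 0.6 kcal/mol, is higher than that on the substituted carbon at substituted carbon path, -1.0 kcal/mol. The blind forecast of 2.0 kcal/mol for the gap by which the substituted carbon at unsubstituted carbon path would lie below the other, both barriers taken in electronic energy above the separated molecules at ωB97M-V/def2-TZVP//B3LYP-D3(BJ)/def2-SVP in the gas phase, came out 3.6 kcal/mol too large. The substituted carbon at substituted carbon path is favoured over the substituted carbon at unsubstituted carbon path, of the paths computed. Stated as a gap, the barrier in electronic energy above the separated molecules at ωB97M-V/def2-TZVP//B3LYP-D3(BJ)/def2-SVP in the gas phase of the substituted carbon at substituted carbon path lies 1.6 kcal/mol below that of the substituted carbon at unsubstituted carbon path.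

The two transition states can now be questioned on their bonds and their charges. By bond order is meant the Wiberg bond order in the IAO basis, by charge the IAO charge, at B3LYP-D3(BJ)/def2-SVP. At each transition state the reacting atoms form a ring of five atoms. The calculation finds that C7-C9 has covered 19% of the way to its product bond order at the transition state of the substituted carbon at unsubstituted carbon path, and C8-C3 has covered 24% of the way to its product bond order. In the rival orientation, C7-C3 has covered 16% of the way to its product bond order at the transition state of the substituted carbon at substituted carbon path, and C8-C9 has covered 26% of the way to its product bond order. The transition state is early in both paths.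

For the ylide ends, the two paths are about the same in the charge on C7 and the charge on C8, all at the transition state. The alkyne carbons carry the charges that remain: the optimised structure has -0.27 e on C9 at the transition state of the substituted carbon at unsubstituted carbon path and -0.07 e on C3. The rival transition state has -0.06 e on C3 at the transition state of the substituted carbon at substituted carbon path and -0.26 e on C9.

Turning to the products, the reaction energy in electronic energy between the separate, relaxed molecules of the two sides at ωB97M-V/def2-TZVP//B3LYP-D3(BJ)/def2-SVP in the gas phase on the substituted carbon at unsubstituted carbon path, -83.5 kcal/mol, and that on the substituted carbon at substituted carbon path, -84.3 kcal/mol, are about the same. For comparison, the barrier in electronic energy above the separated molecules at B3LYP-D3(BJ)/def2-SVP in the gas phase on the substituted carbon at unsubstituted carbon path, -1.5 kcal/mol, is higher than that on the substituted carbon at substituted carbon path, -4.1 kcal/mol.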